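Before trusting any story about `CC[N+:6](=[CH2:7])[O-:5].C[C:9](C(F)(F)F)=[CH2:4]>>CC[N:6]1[CH2:7][C@:9](C)(C(F)(F)F)[CH2:4][O:5]1`, what do the frontier orbitals of the two molecules say? Partner A is `[CH2:7]=[N+:6]([O-:5])CC`, which bears O5, N6 and C7, and partner B is `[CH2:4]=[C:9](C)C(F)(F)F`, which bears C4 and C9. The calculation places the HOMO of partner A at -6.1 eV at B3LYP-D3(BJ)/def2-SVP and the HOMO of partner B at -7.8 eV at B3LYP-D3(BJ)/def2-SVP. The empty levels are the LUMO of partner A at -0.7 eV at B3LYP-D3(BJ)/def2-SVP and the LUMO of partner B at -0.6 eV at B3LYP-D3(BJ)/def2-SVP. Which filled orbital faces the closer empty one across the two molecules? The gap from the HOMO of partner B to the LUMO of partner A at B3LYP-D3(BJ)/def2-SVP, 7.1 eV, is larger than the gap from the HOMO of partner A to the LUMO of partner B at B3LYP-D3(BJ)/def2-SVP, 5.6 eV.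

That says nothing yet about the bonds, so the structures come next. The step drawn here, read from left to right, is a 1,3-dipolar cycloaddition of a nitrone to an alkene. Two bonds form, C7-C9 and O5-C4. C7-N6 drops to a single bond, and C9-C4 drops to a single bond. C9 bears a methyl group and the trifluoromethyl group, C7 and C4 are methylene ends, and N6 carries an ethyl group. The product, `CCN1C[C@](C)(C(F)(F)F)CO1`, contains a ring of five atoms.

What has to be known now? How long are the new bonds at the transition state, which is endo? The optimised structure has 2.19 Å for C7-C9 and 2.04 Å for O5-C4 at the transition state. Length alone does not measure progress. The charges are IAO charges and the bond orders are of Wiberg's kind, in the IAO basis, at B3LYP-D3(BJ)/def2-SVP. The new bonds carry a bond order of 0.38 for C7-C9 at the transition state and a bond order of 0.40 for O5-C4. Has one of them come further than the other? O5-C4 and C7-C9 are about equally far along at the transition state. And the old bonds? They show a bond order of 1.38 for C7-N6 at the transition state, a bond order of 1.46 for C9-C4 and a bond order of 1.21 for N6-O5.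

Where on the path does this structure lie, and does anything interrupt that path? The saddle point is early, and the path has a single stage. Has any charge moved between the molecules by then? Partner A has given up 0.05 e of charge at the transition state, and partner B has taken up 0.05 e of charge at the transition state.

Only now can the cost be asked for: how high is the climb? Energies are given in electronic energy at ωB97M-V/def2-TZVP//B3LYP-D3(BJ)/def2-SVP in the gas phase and a barrier is counted from the separated molecules, unless something else is named. The calculation arrives at a barrier that comes to 11.9 kcal/mol in electronic energy above the separated molecules at ωB97M-V/def2-TZVP//B3LYP-D3(BJ)/def2-SVP in the gas phase. Where does the step end? It ends with a -34.4 kcal/mol reaction energy in electronic energy between the separate, relaxed molecules of the two sides at ωB97M-V/def2-TZVP//B3LYP-D3(BJ)/def2-SVP in the gas phase. Endo and exo go by the alkene's methyl group here, and not by its trifluoromethyl group.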